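`COC(OC)[C@H:4]([CH2:9][CH:5]=[CH2:6])[CH:8]=[CH2:3]`

On and next to the reacting atoms the drawing shows three groups, all on C4: a dimethoxymethyl group, a vinyl group and an allyl group, in `COC(OC)[C@H:4]([CH2:9][CH:5]=[CH2:6])[CH:8]=[CH2:3]>>COC(OC)/[CH:4]=[CH:8]\[CH2:3][CH2:6][CH:5]=[CH2:9]`. The step drawn here, read from left to right, is a Cope rearrangement.

The reactant is an open chain with no ring anywhere. C4 is a stereocentre and carries four different things: one hydrogen, the dimethoxymethyl group, the vinyl group and the allyl group. The dimethoxymethyl group is a single carbon bearing one hydrogen and two methoxy groups. It stays outside the reacting atoms, and none of its bonds changes. Reading along the reacting carbons gives C3, C8, C4, C9, C5, C6: the terminal methylene C3 double-bonded to C8, then C4, then the methylene C9, then C5 double-bonded to the terminal methylene C6. So the two double bonds sit at the two ends of this six-carbon stretch, and C9-C4 is the single bond at its centre.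

Now the changes. C6-C3 forms, joining the two ends of the stretch, and C9-C4 breaks. C4-C8 rises to a double bond and C5-C9 rises to a double bond, while C8-C3 drops to a single bond and C6-C5 drops to a single bond. At the transition state the reacting atoms form a ring of six atoms, a boat.

The product is again an open chain. C4 is no longer a stereocentre: it is now an alkene carbon bearing the dimethoxymethyl group and one hydrogen, and the new double bond to C8 is drawn cis. C3 and C6 are now linked methylenes, and C9 is the terminal methylene of the new vinyl end.

The geometries come from B3LYP-D3(BJ)/def2-SVP; the barriers, electronic energies in the gas phase, count from the reactant at its lowest located minimum. -1.9 kcal/mol: by so much this step's barrier moves from B3LYP/def2-SVP, 42.7 kcal/mol, to B3LYP-D3(BJ)/def2-SVP, 40.8 kcal/mol. Its class, 506 steps computed alike, has a median of -2.6 kcal/mol for that change, with eight of ten from -5.0 kcal/mol to -1.6 kcal/mol: this step lies inside that span. In eight of ten or more of these steps the class's median, added to the barrier at B3LYP/def2-SVP, gave the barrier at B3LYP-D3(BJ)/def2-SVP to within 2.4 kcal/mol: on a next step of the class computed alike allow for that much. This step's own sum, 40.1 kcal/mol, misses its barrier at B3LYP-D3(BJ)/def2-SVP by 0.7 kcal/mol: within the allowance.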